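`CO[C:3]([O:8][CH2:2][C:9](c1ccc(Cl)cc1)=[CH2:5])=[S:4]`

S4-C5 has to form and O8-C2 has to break in this reaction, as drawn: `CO[C:3]([O:8][CH2:2][C:9](c1ccc(Cl)cc1)=[CH2:5])=[S:4]>>CO[C:3](=[O:8])[S:4][CH2:5][C:9](c1ccc(Cl)cc1)=[CH2:2]`. As drawn, from left to right, this step is a concerted [3,3] rearrangement of an O-allylic thiono compound to the S-allylic thiolo compound.

What does the reactant hold at the atoms that take part? C3 is the central carbon of the thiono end of the molecule. It carries a methoxy group, a double bond to S4 and a single bond to O8. O8 is bound to the methylene carbon C2, and C2 is bound to C9.

What stands at the other end of that chain? C9 carries a para-chlorophenyl group and a double bond to the terminal methylene carbon C5. The chain runs S4, C3, O8, C2, C9, C5, so the atoms of the new bond stand at its two ends.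

What do the reacting atoms form at the saddle point? They form a ring of six atoms, and its shape is a chair.

What is new in the product? S4-C3 drops to a single bond, and S4 now links C3 to C5. C3-O8 rises to a double bond, and O8 is now a carbonyl oxygen. C9-C5 drops to a single bond, and C5 is now a methylene carbon between S4 and C9. C2-C9 rises to a double bond, and C2 is now the terminal methylene carbon.

On geometries from B3LYP-D3(BJ)/def2-SVP throughout: electronic energies in the gas phase, with barriers from the reactant at its lowest located minimum. 26.6 kcal/mol at B3LYP-D3(BJ)/def2-SVP, 31.3 kcal/mol at ωB97M-V/def2-TZVP: this step's barrier moves by +4.7 kcal/mol between the two. For that change the class's median is +5.1 kcal/mol over 201 steps computed alike; eight of ten lie between +4.1 kcal/mol and +5.8 kcal/mol; this step lies inside that span. For a next step of this class computed alike, add the class's median to its barrier at B3LYP-D3(BJ)/def2-SVP and allow 1.0 kcal/mol either way for the barrier at ωB97M-V/def2-TZVP: it held in eight of ten or more of these steps. This step's own barriers, 26.6 kcal/mol at B3LYP-D3(BJ)/def2-SVP and 31.3 kcal/mol at ωB97M-V/def2-TZVP, differ by 4.7 kcal/mol; the sum with the median, 31.7 kcal/mol, is 0.4 kcal/mol off, within the allowance. The 201 steps counted include this step.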